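The groups at the reacting atoms can be read straight from the drawing: `CCOC(=O)C/[C:2]([CH2:1]C(=O)OCC)=[O+:6]/[O-:5]>>CCOC(=O)C/[C:2](=[CH:1]\C(=O)OCC)[O:6][OH:5]`. The step drawn here, read from left to right, is a 1,4-shift of a hydrogen from the syn alkyl group of a carbonyl oxide to its end oxygen. The reactant is a carbonyl oxide whose carbon, C2, carries two arms drawn alike, each a methylene group bearing an ethyl ester group. One of those methylene carbons is C1, which holds H1, a further hydrogen and its ester group. C2 is joined by a double bond to O6, which carries the formal positive charge, and O6 is joined by a single bond to the end oxygen O5, which carries the formal negative charge. The reacting atoms form the chain C1, C2, O6, O5, with H1 on its C1 end. H1 passes from C1 to O5: the H1-O5 bond forms and the H1-C1 bond breaks. C1-C2 rises to a double bond, and C2-O6 drops to a single bond. The product is an alkene bearing a hydroperoxide group. In it, C1 holds one hydrogen and the ester group, C2 holds O6 and the other arm, and O5 carries the former H1. Neither oxygen has a formal charge in the product. One ester group sits directly on the new double bond, and the other is one methylene group away from it.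
One level serves throughout, B3LYP-D3(BJ)/def2-SVP, and the energies are electronic; the zero of every barrier is the reactant at its lowest located minimum; the geometries are those optimised in the gas phase, and a solvent model enters by single-point energies on them. The barrier of this step is 11.8 kcal/mol in the gas phase, 12.8 kcal/mol in a conductor-like polarizable continuum model of toluene, and the shift is +1.0 kcal/mol. Looking at all 62 counted steps of this class, the median of the shifts is +1.0 kcal/mol, and +0.5 kcal/mol to +1.6 kcal/mol is the span of eight in ten; this step belongs to those counted and lies within that span. Should a further step of the class come up, the estimate of the barrier in the conductor-like model of toluene is the value in the gas phase plus 1.0 kcal/mol; that estimate has a margin of 0.6 kcal/mol, the span's greatest distance from the median; what the margin covers is the shift's spread among the counted steps, not a model's error; the margin of this class is larger than half of its median shift (0.6 kcal/mol against 1.0 kcal/mol): in eight of ten counted steps the barrier shifts the same way, by +0.5 kcal/mol at one end and +1.6 kcal/mol at the other. Put to this step, the rule gives 11.8 kcal/mol plus 1.0 kcal/mol, or 12.8 kcal/mol: to the tenth the barrier computed in the conductor-like model of toluene; the barrier in the gas phase, left as it is, lies 1.0 kcal/mol from the value computed in the conductor-like model of toluene.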